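`[Pd:5]([CH2:4][CH2:6]c1[nH]c(c(c1-c1ccc(cc1)Cl)Br)C(OCC)=O)(<-[P:1](C)(C)C)[Cl:2]`

The bond changes at H6 open this step: `[Pd:5]([CH2:4][CH2:6]c1[nH]c(c(c1-c1ccc(cc1)Cl)Br)C(OCC)=O)(<-[P:1](C)(C)C)[Cl:2]>>[PdH:5]<-1(<-[P:1](C)(C)C)(<-[CH2:4]=[CH:6]1c1[nH]c(c(c1-c1ccc(Cl)cc1)Br)C(OCC)=O)[Cl:2]`. By the drawing, Pd5-H6 forms, and C6-H6 breaks; C6 joins Pd5 as part of the bound alkene. What happens here is a beta-hydride elimination at palladium. The ligands of Pd5 at the start include trimethylphosphine and chloride. The origin of both energies and geometries is the neural network potential OrbMol v2. At the start H6 and C6 are held by Pd5 in an agostic contact that is not drawn. This is a single step of the cycle, from a complex taken as already formed. C6 carries a pyrrole ring through the carbon next to the ring nitrogen, and around that ring sit a chlorophenyl group, a bromine atom and an ethyl ester.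

Given the drawing, the type of step and a note on the start, and no number, the forecaster reasoned that the start was already a metal alkyl whose remaining site was filled by the agostic C6-H6 bond, leaving that bond stretched and near Pd5 before any motion began, with only a rotation of C4 and C6 into the coordination plane and a transfer of H6 still to come, which pointed to a small barrier. C4 opposite the phosphine struck the forecaster as an unhappy pairing of strong donors that raised the start somewhat, while chloride, a weak donor opposite the agostic hydrogen, left the metal electrophilic and favoured the transfer. In the product the forecaster placed hydride opposite chloride, a fairly comfortable pairing, and the alkene opposite the phosphine. The electron-rich pyrrole on C6 was judged to conjugate with the new double bond, making the alkene a good donor and stabilising both the saddle point and the product, at a little cost from the ring's bulk and the twisted chlorophenyl neighbour, though the ring hydrogen on nitrogen was thought able to contact chloride on either side. Trading a carbon-hydrogen bond for a metal hydride and a bound alkene seemed to the forecaster nearly balanced, and slightly uphill from a well-formed agostic minimum. A mildly uphill step suggested a late saddle, with Pd5-H6 almost a finished hydride bond and C6-H6 well stretched.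

The calculation followed H6 from the start to the bound hydride. OrbMol v2 aims to copy ωB97M-V/def2-TZVPD, and a small network taught at this level on similar steps corrected its electronic energies. On Pd5, C4 lies opposite P1 at the start and the former H6 opposite Cl2 at the end, and no rearranged form was calculated. Gas-phase electronic energy is meant, measured from the starting minimum. The energies come first: the step crosses a 1.8 kcal/mol barrier. The path started from one starting conformer. For the barrier the guess came to 6.5 kcal/mol, 4.7 kcal/mol too high. The step ends 4.2 kcal/mol below its start. For the end minus the start the guess came to 3.0 kcal/mol, 7.2 kcal/mol too high. In one direction, forward or back, the barrier lies near the method's error. Electronic energies contain no zero-point energy, and a hydrogen moves in this step.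

The geometry of the transfer follows. At the top Pd5-H6 is 1.57 Å, at the finish 1.54 Å. The guess of 1.60 Å for Pd5-H6 at the transition state proved 0.03 Å too long. At the outset C6-H6 is 1.22 Å, at the top 1.62 Å. For C6-H6 in the transition state the guess was 1.48 Å, 0.14 Å too short. The carbons and the spectator ligands complete the picture. Pd5-C6 is 2.29 Å at the outset and 2.24 Å at the top. At the outset Pd5-C4 is 2.02 Å, at the top 2.12 Å, at the finish 2.28 Å. C4-C6 goes from 1.48 Å at the outset to 1.41 Å at the top and to 1.36 Å at the finish. Pd5-P1 is 2.35 Å at the outset, 2.30 Å at the top and 2.24 Å at the finish. At the outset Pd5-Cl2 is 2.32 Å, at the top 2.37 Å, at the finish 2.41 Å.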